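`O=[N+]([O-])c1cccc([C:1]#[N+:8][O-:2])c1.C[C:9]#[CH:6]>>C[c:9]1[o:2][n:8][c:1](-c2cccc([N+](=O)[O-])c2)[cH:6]1`

`Fc1ccc([C:1]#[N+:8][O-:2])cc1.C[C:9]#[CH:6]>>C[c:9]1[o:2][n:8][c:1](-c2ccc(F)cc2)[cH:6]1`

One class holds both reactions shown: taken from left to right as drawn, either one is a 1,3-dipolar cycloaddition of a nitrile oxide to an alkyne.

Both reactions have propyne as one partner and the nitrile oxide chain of C1, N8 and O2 in the other. On the left-hand side of the 3-nitrophenyl member and of the 4-fluorophenyl member stand two separate molecules. In the nitrile oxide, C1 is triply bonded to N8 and N8 is bonded to O2, with a positive formal charge on N8 and a negative one on O2. In propyne, C6 and C9 share a triple bond, C6 carries a hydrogen atom and C9 carries the methyl group. On the right-hand side of each member stands one molecule, built on a five-membered ring of C1, N8, O2, C9 and C6. That ring has two bonds that the left-hand side lacks: C1-C6 forms and O2-C9 forms. C1-N8 drops to a double bond, C6-C9 drops to a double bond, and the two formal charges are gone. As drawn, no pair of bonded atoms comes apart.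

The one group that is changed is the aryl group on C1, which stays on that atom on both sides. C1 is therefore an atom whose bonds change, and the benzene ring stands directly on it. The 3-nitrophenyl member has a nitro group on that benzene ring, meta to the bond to C1. The 4-fluorophenyl member has a fluorine atom there, para to the bond to C1. Both substituents stand further off, on no atom whose bonds change and next to none.

The four reaction energies are computed at B3LYP-D3(BJ)/def2-SVP for the gas phase; lower means further towards the negative; at 1.0 kcal/mol or less apart, two reaction energies are too close to call; one definition serves both members: right-hand side less left-hand side, taken between the separate, relaxed molecules of the two sides; the four numbers rest on the structures optimised at B3LYP-D3(BJ)/def2-SVP, on which the harmonic frequencies are computed at the same level; free energy is meant at 298.15 K, with each molecule as an ideal gas at 1 atm; two molecules end as one in both reactions: translation and rotation are given up for vibration, a loss of entropy that the free energy counts and the electronic energy does not. Taken in electronic energy, the reaction energy is -83.9 kcal/mol in the 3-nitrophenyl member's case and -82.0 kcal/mol in the 4-fluorophenyl member's: a difference of 1.9 kcal/mol, and the 3-nitrophenyl member lies lower. In free energy the 3-nitrophenyl member shows a reaction energy of -66.6 kcal/mol, the 4-fluorophenyl member one of -65.4 kcal/mol; the two differ by 1.2 kcal/mol, with the 3-nitrophenyl member the lower. On paper, the 4-fluorophenyl member's reaction forwards and the 3-nitrophenyl member's backwards add up to an exchange, whose energy is the 4-fluorophenyl member's reaction energy less the 3-nitrophenyl member's. The shifts from electronic energy to free energy are +17.3 kcal/mol (the 3-nitrophenyl member) and +16.6 kcal/mol (the 4-fluorophenyl member); with its sign, the difference is +1.9 kcal/mol before and +1.2 kcal/mol after the change, 0.7 kcal/mol apart. For this class the count runs over 245 pairs, which draw on 172 reactions: this change of the kind of energy shifts a reaction energy by 17.8 kcal/mol and the difference within a pair by 0.7 kcal/mol, median sizes; in eight pairs out of ten the difference changes by at most 1.3 kcal/mol; 156 pairs can be ranked in electronic energy, and in free energy the ranking is unchanged in 143, reversed in none and lost, as too close, in 13; this pair was itself counted for the class. In the case of one more pair from this class, the difference in electronic energy is kept as the estimate in free energy, with 1.3 kcal/mol either way covering eight cases out of ten; the lower member stays the lower in 143 of 156 pairs that can be ranked; for a single reaction energy the median shift is 17.8 kcal/mol: at least twice a difference's 0.7 kcal/mol; what is measured is the change of the kind of energy, not the error of the harmonic treatment. This pair: a change of 0.7 kcal/mol in the difference, within the 1.3 kcal/mol that covers eight pairs in ten; the ranking is the same both times: the 3-nitrophenyl member lies lower in electronic energy and in free energy.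

How often such an estimate holds was counted on some computed cases of the class; for further cases it may hold less often.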